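`N#Cc1cccc([C:7](=[O:9])[SiH3:6])c1`

Note to self, start at the reacting atoms: C7 is a carbonyl carbon, double-bonded to O9, and it holds two other groups, a silyl group through Si6 and a benzene ring through a ring carbon. Si6 carries three hydrogens, and C7 is its one neighbour besides those. Reaction as drawn: `N#Cc1cccc([C:7](=[O:9])[SiH3:6])c1>>N#Cc1cccc([C:7][O:9][SiH3:6])c1`. The step drawn here, read from left to right, is a 1,2-shift of silicon from carbon to oxygen in an acylsilane.

The ring has a cyano group on it, meta to the ring carbon that holds C7, with one ring carbon between the two. At the reacting atoms, Si6-O9 forms and Si6-C7 breaks. C7-O9 drops to a single bond. In the reactant O9 is a terminal oxygen with C7 as its one neighbour; in the product O9 is bonded to both C7 and Si6, giving the chain ring carbon, C7, O9, Si6. C7 in the product has two neighbours, the ring carbon and O9, and carries no hydrogen, which makes it a carbene carbon as drawn. Reactant and product are isomers, the same atoms joined in a different order.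

One level serves throughout, B3LYP-D3(BJ)/def2-SVP, and the energies are electronic; every barrier is taken from the reactant at its lowest located minimum; every structure stays as optimised in the gas phase; a solvent model changes the energy alone. In the gas phase this step's barrier is 35.8 kcal/mol; in a conductor-like polarizable continuum model of toluene it is 36.2 kcal/mol, and the shift is +0.4 kcal/mol. Among the steps counted for the class, 105 in all, the median of the shifts is +0.5 kcal/mol, and +0.1 kcal/mol to +0.9 kcal/mol is the span of eight in ten; this step belongs to those counted and lies within that span. For a further step that belongs to this class, to get the barrier in the conductor-like model of toluene, add 0.5 kcal/mol to the one in the gas phase; the margin that goes with the estimate is 0.4 kcal/mol, the farthest that the span runs from its median; the margin takes up the spread of the shift: how near a continuum model comes to a real solvent is another matter; more than half of the median shift is margin here (0.4 kcal/mol of 0.5 kcal/mol): the direction carries to a further step, the size much less so. Carried out on this step, the rule gives 35.8 kcal/mol plus 0.5 kcal/mol, that is 36.3 kcal/mol, beside 36.2 kcal/mol computed in the conductor-like model of toluene; the gap, 0.1 kcal/mol, lies inside the margin; with nothing added the gap would be 0.4 kcal/mol.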